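We put the step on the board exactly as drawn: `Cc1ccc(C[C:1]#[CH:3])cc1.C[BH:6]C>>Cc1ccc(C/[CH:1]=[CH:3]/[B:6](C)C)cc1`. The forecaster reasoned that the empty orbital on boron would engage the pi system of the triple bond at the very start. Let us hold that thought and read the drawing slowly, atom by atom. The step drawn here, read from left to right, is a hydroboration of an alkyne by a free monomeric borane, boron and hydrogen adding to one side over four centres. Partner A is `[CH:3]#[C:1]Cc1ccc(C)cc1`, which bears C1 and C3, and partner B is `C[BH:6]C`, which bears H6 and B6. On the alkyne, C3 is the terminal carbon and carries one hydrogen, while C1 is the internal carbon and is joined to the methylene group that links it to the ring. That ring bears a methyl group opposite the methylene group. In the product B6 is bonded to C3 and the former H6 is bonded to C1, so C3-B6 and C1-H6 are new bonds and B6-H6 is lost. C3-C1 is drawn triple on the left and double on the right.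

Back to the forecast now. The forecaster reasoned that hydride transfer would lag behind that first contact. The forecaster concluded that the transition state should be early on the path. The forecaster assumed that the free borane is reactive and that the terminal alkyne is accessible. It judged that the climb from the complex of the two partners should therefore be an easy one. One would expect B6-H6 to be stretched only moderately at that point, and the forecaster thought that C1-H6 would still be long.

Now we go to the calculation, and we begin with the convention for every energy that follows. The level is ωB97M-V/def2-TZVP//B3LYP-D3(BJ)/def2-SVP in the gas phase and the energies are given in electronic energy, unless something else is named; a barrier is counted from the complex of the two partners. Is there a single saddle point joining the two ends? The optimised saddle point has a single imaginary frequency of 307i cm-1, and the path runs in one stage. How high does it stand? On the geometries optimised at B3LYP-D3(BJ)/def2-SVP, the saddle point's and those of the minima on both sides, the barrier in electronic energy above the complex of the two partners in the gas phase comes to 5.4 kcal/mol at B3LYP-D3(BJ)/def2-SVP, 6.1 kcal/mol at B3LYP/6-31G(d), 5.4 kcal/mol at M06-2X/6-31G(d), 7.4 kcal/mol at ωB97X-D/6-311+G(d,p) and 6.2 kcal/mol at ωB97M-V/def2-TZVP. The blind forecast of 6.0 kcal/mol for the barrier in electronic energy above the complex of the two partners at ωB97M-V/def2-TZVP//B3LYP-D3(BJ)/def2-SVP in the gas phase lies 0.2 kcal/mol under the calculated value and counts as a hit. And where does the path end? The whole step comes with a reaction energy in electronic energy between the minima at the two ends of the path at ωB97M-V/def2-TZVP//B3LYP-D3(BJ)/def2-SVP in the gas phase that comes to -45.8 kcal/mol.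

Next we take C1-H6 and look at it from both sides of the path. The calculation has C1-H6 measuring 1.10 Å at the product end of the path and C1-H6 measuring 1.88 Å at the transition state. The forecast of 1.55 Å for C1-H6 is 0.33 Å shorter than the calculated value. We turn to B6-H6 in the same way. The path starts from B6-H6 measuring 1.21 Å at the reactant end of the path and arrives at B6-H6 measuring 1.25 Å at the transition state. The forecast of 1.33 Å for B6-H6 is 0.08 Å longer than the calculated value and counts as a hit. That leaves C3-B6. The optimised path holds C3-B6 measuring 1.56 Å at the product end of the path and C3-B6 measuring 1.77 Å at the transition state.

What do the orbitals of the separate partners offer each other? Partner A has the HOMO of partner A at -6.5 eV at B3LYP-D3(BJ)/def2-SVP and partner B has the LUMO of partner B at -0.7 eV at B3LYP-D3(BJ)/def2-SVP. Going the other way, partner B has the HOMO of partner B at -8.3 eV at B3LYP-D3(BJ)/def2-SVP and partner A has the LUMO of partner A at -0.3 eV at B3LYP-D3(BJ)/def2-SVP. The gap from the HOMO of partner B to the LUMO of partner A at B3LYP-D3(BJ)/def2-SVP, 8.1 eV, is larger than the gap from the HOMO of partner A to the LUMO of partner B at B3LYP-D3(BJ)/def2-SVP, 5.8 eV. Before we speak of charge we fix the terms: bond orders are Wiberg bond orders in the IAO basis and charges are IAO charges, at B3LYP-D3(BJ)/def2-SVP. Partner A has given up 0.25 e of charge at the transition state, and partner B has taken up 0.25 e of charge at the transition state. On boron itself, the path carries a charge of 0.21 e on B6 at the reactant end of the path and then a charge of 0.02 e on B6 at the transition state.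

Now the question of how far each bond has come. The saddle point shows a bond order of 0.55 for C3-B6 and a bond order of 0.77 for B6-H6. Beside these stand a bond order of 0.11 for C1-H6 and a bond order of 2.30 for C3-C1. C3-B6 has covered 49% of the way to its product bond order, and C1-H6 has covered 12% of the way to its product bond order. B6-H6 has covered 20% of the way to its product bond order. Along the path C1-H6 lags behind C3-B6. There is also the motion across the saddle point: of the stretching of the three forming and breaking bonds in the imaginary mode, C1-H6 makes up 85%. The three forming and breaking bonds have made 27% of their change in bond order on average at the transition state, with a synchronicity of 0.58 at the transition state. The blind forecast that the transition state would be early holds: this is an early transition state.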